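`Cl[c:8]1[cH:2][cH:12][c:1]([O:5][CH2:3][CH:4]=[CH2:7])[cH:13][cH:6]1`

Six atoms carry this step: O5, C3, C4, C7, C12 and C1. In `Cl[c:8]1[cH:2][cH:12][c:1]([O:5][CH2:3][CH:4]=[CH2:7])[cH:13][cH:6]1` five links of that chain are already drawn, running from the ring carbon C12 through C1 and O5 out along the allyl group to the terminal C7. The sixth link is missing. In `Cl[C:8]1=[CH:2][C@@H:12]([CH2:7][CH:4]=[CH2:3])[C:1](=[O:5])[CH:13]=[CH:6]1` it is there: C12-C7 forms, and O5-C3 breaks. Around the ring of six the remaining bonds change places. C1-O5 rises to a double bond, C3-C4 rises to a double bond, and C4-C7 drops to a single bond. The calculation finds the six reacting atoms in a chair at the transition state.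

What has to be known before anyone quotes a height for this saddle point? A height is a difference, and a difference needs a convention. Here barriers are counted from the reactant at its lowest located minimum; unless something else is named they are given in electronic energy, in the gas phase, at ωB97M-V/def2-TZVP//B3LYP-D3(BJ)/def2-SVP.

How high, then, is the climb? The calculation gives a barrier of 40.6 kcal/mol in electronic energy above the reactant at its lowest located minimum at ωB97M-V/def2-TZVP//B3LYP-D3(BJ)/def2-SVP in the gas phase.

Is the lowest minimum of the ether the only place from which to count? The path that leads back from the saddle point ends in a minimum of its own. Counted from there, the calculation gives a barrier of 40.1 kcal/mol in electronic energy above the minimum at the reactant end of the path at ωB97M-V/def2-TZVP//B3LYP-D3(BJ)/def2-SVP in the gas phase.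

What does the same saddle point give when the geometry is kept and the energy is taken otherwise? Set side by side, on this one geometry the barrier in electronic energy above the reactant at its lowest located minimum in the gas phase comes to 34.6 kcal/mol at B3LYP-D3(BJ)/def2-SVP, 32.5 kcal/mol at B3LYP-D3(BJ)/def2-TZVP, 40.7 kcal/mol at ωB97X-D/def2-TZVP and 40.6 kcal/mol at ωB97M-V/def2-TZVP.

How do these stand against the geometry's own level? With the functional kept, going from B3LYP-D3(BJ)/def2-SVP to B3LYP-D3(BJ)/def2-TZVP//B3LYP-D3(BJ)/def2-SVP, in electronic energy in the gas phase, lowers the barrier by 2.2 kcal/mol. With the functional changed as well, going from B3LYP-D3(BJ)/def2-SVP to ωB97X-D/def2-TZVP//B3LYP-D3(BJ)/def2-SVP, in electronic energy in the gas phase, raises the barrier by 6.0 kcal/mol.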